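A: Here is the step as drawn: `NC(=O)c1ccc(-n2c3c(nc2)c(nc[n:4]3)N)cc1.C[CH2:2][Br:5]>>c1c(C(=O)N)ccc(-n2c3c(c(N)nc[n+:4]3[CH2:2]C)nc2)c1.[Br-:5]`. N4 sits in a ring and carries no substituent. It has two ring carbons as neighbours: one bears only hydrogen, and the other is a fusion carbon that also holds the ring nitrogen with the aryl group.

B: Where are the amide and the amino group?

A: The amide stands on the benzene ring, para to that ring nitrogen. The amino group stands on the ring carbon opposite N4, in the same ring.

B: And the other partner?

A: C2 carries a methyl group, two hydrogens and Br5. In the products, N4 bears the ethyl group and a formal positive charge, and bromide stands alone with a negative charge.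

A: The step is an SN2 attack on an alkyl halide by a pyridine-type ring nitrogen.

B: Then N4-C2 forms and C2-Br5 breaks. How long are these two bonds at the transition state?

A: The optimised structure has 2.02 Å for N4-C2 and 2.60 Å for C2-Br5 at the transition state. Beside those stand C2-Br5 at 1.96 Å in the path's first minimum and N4-C2 at 1.50 Å in the path's last minimum.

B: How do the three reacting atoms line up there?

A: The computation returns N4-C2-Br5 at 162° at the transition state.

B: What are the two bonds worth at that structure, in terms of bond order?

A: GFN2-xTB yielded both the charges and the Wiberg bond orders. The saddle point carries an N4-C2 bond order of 0.35 at the saddle point and a C2-Br5 bond order of 0.48.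

B: Which partner gives electrons?

A: The substrate has given up charge at the saddle point, and the bromoethane has taken up charge at the transition state.

B: How high is the barrier?

A: The scale is gas-phase electronic energy, from the two partners' complex, except where stated.

A: The energies and coordinates were obtained with a neural network potential, OrbMol v2.

A: For this step the computation gives a barrier of 30.8 kcal/mol. One initial conformer underlies the barrier. The potential mimics ωB97M-V with def2-TZVPD.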